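The forecaster thought first of a hydrogen hopping between neighbours. I follow that thought, step by step.

I start with the ring as drawn, `C[n:5]1nn[cH:6][cH:9]1`. Five ring atoms, three of them nitrogen, a methyl group on N5. C6 carries H6. C9 sits between C6 and N5 and has a hydrogen of its own. The target is `C[N:5]1[N-][N+]#[C:6][CH2:9]1`. There C9 holds two hydrogens. C6 holds none and is drawn with a triple bond to a positively charged nitrogen, next to a negatively charged one. So the bookkeeping is short. C6-H6 breaks. C9-H6 forms. H6, C6 and C9 make a ring of three atoms at the saddle point.

Now the forecast, before any number. The forecaster pictured a tight arrangement of three centres with H6 bridging the two carbons. The forecaster reasoned that the cost would lie in what the ring gives up. It reasoned that the product ring would lose the stabilization of the cyclic conjugated reactant. It thought that the bare carbon could only be accommodated by a triple bond to nitrogen, and that this would force charges apart across the ring nitrogens. A triple bond bent into so small a ring was expected to add a further penalty. The methyl group, in the forecaster's view, would help only marginally. The forecaster concluded that the step would be very costly in energy, and that the barrier should lie above that cost. It argued that shifts of this kind should be expensive in their own right.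

From there the geometry. The forecaster inferred that so costly a step should have a late transition state. H6 was expected to be mostly handed over. The new bond to C9 should then be the shorter of the two, and both should still be stretched beyond a normal bond of carbon to hydrogen.

I commit to that picture and turn to the calculation. Geometry comes up at once. At the start the calculation gives C6-H6 at 1.09 Å at the reactant end of the path. At the saddle point it gives C9-H6 at 1.21 Å and C6-H6 at 1.46 Å at the transition state. At the far end I find C9-H6 at 1.10 Å at the product end of the path.

How far have the bonds changed at that point? A word on terms: by bond order is meant the Wiberg bond order in the IAO basis, by charge the IAO charge, at B3LYP-D3(BJ)/def2-SVP. The calculation gives a C9-H6 bond order of 0.59 at the transition state and a C6-H6 bond order of 0.30. Counted as progress, on average the two forming and breaking bonds stand at 67% of their change in bond order. The ring bonds next to the shift take part as well, and the calculation gives a C9-C6 bond order of 1.19 and an N5-C9 bond order of 1.10. On the course of the path, along the path the bonds change in one stage.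

What of the charge on the moving hydrogen? The calculation gives a charge of 0.16 e on H6 at the reactant end of the path. At the saddle point it gives a charge of 0.25 e on H6 at the transition state.

Now I need energies. The convention: the level is ωB97M-V/def2-TZVP//B3LYP-D3(BJ)/def2-SVP in the gas phase and the energies are given in electronic energy, unless something else is named; a barrier is counted from the minimum at the reactant end of the path. For the whole step the calculation gives a reaction energy of 77.9 kcal/mol in electronic energy between the minima at the two ends of the path at ωB97M-V/def2-TZVP//B3LYP-D3(BJ)/def2-SVP in the gas phase. For the climb across three methods, the same saddle point gives a barrier in electronic energy above the minimum at the reactant end of the path in the gas phase of 88.3 kcal/mol at B3LYP-D3(BJ)/def2-SVP, 86.6 kcal/mol at M06-2X/def2-TZVP and 84.5 kcal/mol at ωB97M-V/def2-TZVP.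

Then the guesses, one at a time. On the place of the saddle point: the blind forecast that the transition state would be late holds: the saddle point is late. On the forming bond: the blind forecast of 1.32 Å for C9-H6 at the transition state came out 0.11 Å too long, which counts as a hit. On the breaking bond: the forecast of 1.42 Å for C6-H6 came out 0.04 Å too short, which counts as a hit. On the height of the climb: the blind forecast of 75.0 kcal/mol for the barrier in electronic energy above the minimum at the reactant end of the path at ωB97M-V/def2-TZVP//B3LYP-D3(BJ)/def2-SVP in the gas phase came out 9.5 kcal/mol too low.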